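`C/[N:2]=[CH:5]/[CH:8]=[C:4](/c1cccc(Cl)c1)[O:3][C:1](C)=O`

Start with what you can read off the drawing. C1 carries a methyl group and a carbonyl oxygen, which makes it the carbon of an acetyl group, and in the reactant it is bonded to O3. O3 sits on C4, which also bears the chlorophenyl ring and is double-bonded to C8. C8 is joined to C5, and C5 is double-bonded to N2, which carries a methyl group. Here is the step as drawn: `C/[N:2]=[CH:5]/[CH:8]=[C:4](/c1cccc(Cl)c1)[O:3][C:1](C)=O>>C[N:2](/[CH:5]=[CH:8]\[C:4](c1cccc(Cl)c1)=[O:3])[C:1](C)=O`.

As drawn, from left to right, this step is a 1,5-shift of an acyl group from oxygen to nitrogen.

What has to change? N2-C1 forms and O3-C1 breaks. Along the chain, N2-C5 drops to a single bond, C5-C8 rises to a double bond, C8-C4 drops to a single bond and C4-O3 rises to a double bond.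

How hard would you expect this to be? The forecaster reasoned that an imine nitrogen would be only a modest nucleophile. It judged that an ordinary ester carbonyl would be no strong electrophile either. It argued that the reactant would have to bring C1 close to N2, and that no solvent would be there to stabilise the polarised transition state. The forecaster concluded that these points would set the height of the barrier.

And the energy of the whole step? The forecaster expected the step to run downhill. It reasoned that an amide should be stabilised more strongly than an ester, and that a ketone should be more stable than an enol ester. It also expected the product to benefit from conjugation of the nitrogen lone pair through C5 and C8 into the ketone at C4. The aryl ring should conjugate with that carbonyl as well.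

Now to the calculation, with one convention to begin: what follows is electronic energy at ωB97M-V/def2-TZVP on geometries from B3LYP-D3(BJ)/def2-SVP in the gas phase wherever nothing else is named, with each barrier counted from the reactant at its lowest located minimum.

How high is the saddle point? The calculation gives a 10.6 kcal/mol barrier in electronic energy above the reactant at its lowest located minimum at ωB97M-V/def2-TZVP//B3LYP-D3(BJ)/def2-SVP in the gas phase. The blind forecast of 30.0 kcal/mol for the barrier in electronic energy above the reactant at its lowest located minimum at ωB97M-V/def2-TZVP//B3LYP-D3(BJ)/def2-SVP in the gas phase lies 19.4 kcal/mol over the calculated value.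

What else can you call the barrier of this one saddle point? Vibrations come in next, with a 10.8 kcal/mol barrier in electronic energy with zero-point energy above the reactant at its lowest located minimum at ωB97M-V/def2-TZVP//B3LYP-D3(BJ)/def2-SVP in the gas phase. Enthalpy then brings a 9.9 kcal/mol barrier in enthalpy above the reactant at its lowest located minimum at ωB97M-V/def2-TZVP//B3LYP-D3(BJ)/def2-SVP in the gas phase. Free energy comes to a 13.1 kcal/mol barrier in free energy (harmonic, 1 atm) above the reactant at its lowest located minimum at ωB97M-V/def2-TZVP//B3LYP-D3(BJ)/def2-SVP in the gas phase. Handling the low modes after Grimme yields a 12.2 kcal/mol barrier in free energy (low modes after Grimme, 1 atm) above the reactant at its lowest located minimum at ωB97M-V/def2-TZVP//B3LYP-D3(BJ)/def2-SVP in the gas phase.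

A standard state is the reference pressure or concentration to which a free energy refers, and for dissolved species it is a fixed concentration. On that reference, the harmonic treatment stands at a 13.1 kcal/mol barrier in free energy (harmonic, 1 M) above the reactant at its lowest located minimum at ωB97M-V/def2-TZVP//B3LYP-D3(BJ)/def2-SVP in the gas phase. The low-mode treatment arrives at a 12.2 kcal/mol barrier in free energy (low modes after Grimme, 1 M) above the reactant at its lowest located minimum at ωB97M-V/def2-TZVP//B3LYP-D3(BJ)/def2-SVP in the gas phase.

Where does the step lead? The path closes with a reaction energy in electronic energy between the minima at the two ends of the path at ωB97M-V/def2-TZVP//B3LYP-D3(BJ)/def2-SVP in the gas phase that comes to -6.4 kcal/mol. The step also shows a reaction energy in electronic energy between the minima at the two ends of the path at B3LYP-D3(BJ)/def2-SVP in the gas phase that comes to -6.6 kcal/mol. Its balance also stands at a reaction energy in electronic energy between the separate, relaxed molecules of the two sides at ωB97M-V/def2-TZVP//B3LYP-D3(BJ)/def2-SVP in the gas phase that comes to -9.5 kcal/mol. The blind forecast of -24.0 kcal/mol for the reaction energy in electronic energy between the separate, relaxed molecules of the two sides at ωB97M-V/def2-TZVP//B3LYP-D3(BJ)/def2-SVP in the gas phase lies 14.5 kcal/mol under the calculated value.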